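At the reactant end of the path stands the ylide `[CH2-:8][N+:6](C)(C)[CH2:2][C@H:1](C)C(F)F`. Its carbon C8, drawn with the formal negative charge and two hydrogens, is bonded to N6, which bears the formal positive charge and two methyl groups. N6 also holds C2, a methylene carbon joined to C1. C1 carries H1, a methyl group and a difluoromethyl group, and the drawing marks C1 as a stereocentre.

The reaction as drawn is `C[N+:6](C)([CH2-:8])[CH2:2][C@H:1](C)C(F)F>>C[N:6](C)[CH3:8].C[C:1](C(F)F)=[CH2:2]`. As drawn, from left to right, this step is an alpha',beta elimination of a free ammonium ylide over five centres, the ylide carbon taking the beta hydrogen, giving an alkene and a tertiary amine.

The five centres can be read off the drawing: C8 is the ylide carbon, H1 is the beta hydrogen on C1, and N6 and C2 link the two ends of the chain. H1-C8 forms, H1-C1 breaks, C2-N6 breaks, and C1-C2 rises to a double bond. The tertiary amine `C[N:6](C)[CH3:8]` holds N6, C8, H1 and the two methyl groups, and in it N6 and C8 carry no formal charge. The alkene `[CH2:2]=[C:1](C)C(F)F` holds C1 and C2, with C2 as a methylene end. The two fluorine atoms stay on their carbon.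

The drawing leaves open how the energy runs between its two sides, and how the three drawn bond changes are timed. What follows is electronic energy at B3LYP-D3(BJ)/def2-SVP in the gas phase, with each barrier counted from the minimum at the reactant end of the path, wherever nothing else is named. Further, by bond order is meant the Wiberg bond order in the IAO basis, by charge the IAO charge.

The atoms to watch are H1, its two carbons C1 and C8, and the pair C2 and N6. The point at 1% of the stretch of the path in which the bonds change has an electronic energy at B3LYP-D3(BJ)/def2-SVP in the gas phase of 2.4 kcal/mol above the minimum at the reactant end of the path, with 2.28 Å for H1-C8 (bond order 0.05), 1.11 Å for H1-C1 (0.86), 1.60 Å for C2-N6 (0.84).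

Where does the transition state lie? 19% of the stretch of the path in which the bonds change lies before the transition state.

How high does it stand? The path has a barrier that comes to 3.7 kcal/mol in electronic energy above the minimum at the reactant end of the path at B3LYP-D3(BJ)/def2-SVP in the gas phase. Right beside it stands a barrier that comes to 11.0 kcal/mol in electronic energy above the minimum at the reactant end of the path at ωB97M-V/def2-TZVP//B3LYP-D3(BJ)/def2-SVP in the gas phase.

How far have the bonds come at that transition state? Judged by how far the bond changes have come at the transition state, 16% on average (under 40% early, over 60% late), the transition state is early; the per cent of the stretch says where it lies on the way, which is another measure.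

Which of the bonds has come furthest there? C2-N6 is further along than H1-C8 at the transition state, and C2-N6 is further along than H1-C1 at the transition state. H1-C1 and H1-C8 are about equally far along at the transition state.

Do the three bonds change together along the path, or one after the other? Along the path C2-N6 changes before H1-C8, and along the path C2-N6 changes before H1-C1. Along the path H1-C1 and H1-C8 change together. Along the path the bonds change in one stage.

Back now to H1 between C1 and C8, and to the pair C2 and N6. The point at 49% of the stretch of the path in which the bonds change has an electronic energy at B3LYP-D3(BJ)/def2-SVP in the gas phase of 0.9 kcal/mol above the minimum at the reactant end of the path, with 1.73 Å for H1-C8 (bond order 0.27), 1.23 Å for H1-C1 (0.65), 2.12 Å for C2-N6 (0.39).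

The point at 49% of that stretch is not the path's end: its energy stands 46.4 kcal/mol above the minimum at the product end of the path. The calculation gives a reaction energy that comes to -45.5 kcal/mol in electronic energy between the minima at the two ends of the path at B3LYP-D3(BJ)/def2-SVP in the gas phase.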